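Here is our case for today, class, and I want you to read it from the structures with me: `CC(=O)OC[C@@H]1[C@@H](C)[C@@H:5]2[CH:8]=[CH:7][C@H:2]1[C:6](=O)[O:3]2>>O=[C:6]=[O:3].CC(=O)OC[C@@H]1[C@@H](C)[CH:5]=[CH:8][CH:7]=[CH:2]1`.

The forecaster's first thought was that the two-atom bridge made of C6 and O3 would leave as carbon dioxide. The step drawn here, read from left to right, is a retro-Diels-Alder loss of carbon dioxide from the bicyclic adduct of a 2-pyrone and an alkene.

What can you read off for yourself? In the reactant, C2 and C5 are the bridgeheads. Three two-atom bridges join them: the alkene C7-C8, the lactone unit of C6 and O3, and the pair of saturated carbons that carry the methyl group and the acetoxymethyl group. Two bonds break, C2-C6 and C5-O3. C7-C8 drops to a single bond, while C2-C7 and C8-C5 rise to double bonds. O3-C6 rises to a double bond in the departing carbon dioxide. The ring left behind is a six-membered ring with two double bonds.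

How would the saddle point look to someone holding only these drawings? The forecaster thought the carbon-oxygen bond the weaker and more polar of the two. The forecaster expected O3 to pull electron density toward the developing carbonyl as that bond stretched. C5-O3 should be broken further than C2-C6 at the saddle point, with C6 still partly bonded. The forecaster pictured both bonds stretched beyond their resting lengths. And where on the path would that saddle point lie? The forecaster reasoned that these stretched bonds and a reaction running mildly downhill would point to neither a clearly early nor a clearly late structure. The forecaster concluded that the transition state would be central. How high would the climb be? The forecaster argued that the cyclic shift of electrons would pay off only once both bonds had stretched. The forecaster reasoned that the lactone carbonyl would activate the step less than a second alkene would. The forecaster guessed a value for the barrier and a length for each breaking bond from this reasoning.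

Now open the calculation, and start with the carbon-carbon bond. The optimised structures put C2-C6 at 1.53 Å at the reactant end of the path and C2-C6 at 1.78 Å at the transition state. The forecast of 2.05 Å for C2-C6 is 0.27 Å longer than the calculated value.

And the carbon-oxygen bond? You find C5-O3 at 1.45 Å at the reactant end of the path and C5-O3 at 2.22 Å at the transition state. The forecast of 2.25 Å for C5-O3 is 0.03 Å longer than the calculated value and counts as a hit.

Turn now to the bonding: charges are IAO charges and bond orders are Wiberg bond orders in the IAO basis, at B3LYP-D3(BJ)/def2-SVP. The two bonds that break come out with a C2-C6 bond order of 0.59 at the transition state and a C5-O3 bond order of 0.25. What about the bonds around them? In the ring you read a C2-C7 bond order of 1.27, a C8-C5 bond order of 1.45 and a C7-C8 bond order of 1.44. The departing fragment has an O3-C6 bond order of 1.51.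

How far has each breaking bond travelled? C2-C6 has covered 37% of the way to its product bond order, and C5-O3 has covered 72% of the way to its product bond order. The two breaking bonds have made 55% of their change in bond order on average, and the calculation reports a synchronicity of 0.68 at the transition state. Where does that leave the saddle point? The blind forecast that the transition state would be central holds: the transition state is central. The path has a single stage.

Now the energies: the level is ωB97M-V/def2-TZVP//B3LYP-D3(BJ)/def2-SVP in the gas phase and the energies are given in electronic energy, unless something else is named; a barrier is counted from the reactant at its lowest located minimum. The whole step comes with a reaction energy of -1.9 kcal/mol in electronic energy between the separate, relaxed molecules of the two sides at ωB97M-V/def2-TZVP//B3LYP-D3(BJ)/def2-SVP in the gas phase. And the climb? The calculation gives a 38.2 kcal/mol barrier in electronic energy above the reactant at its lowest located minimum at ωB97M-V/def2-TZVP//B3LYP-D3(BJ)/def2-SVP in the gas phase. The blind forecast of 31.0 kcal/mol for the barrier in electronic energy above the reactant at its lowest located minimum at ωB97M-V/def2-TZVP//B3LYP-D3(BJ)/def2-SVP in the gas phase lies 7.2 kcal/mol under the calculated value.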